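The trifluoromethyl member: `C[C:11]1=[C:5](C(F)(F)F)[C@@:10]2(C(F)(F)F)[C:2](=O)[O:6][C@@H:7]1[CH:3]=[CH:1]2>>O=[C:2]=[O:6].C[c:11]1[cH:7][cH:3][cH:1][c:10](C(F)(F)F)[c:5]1C(F)(F)F`

The methylthio member: `CS[C:5]1=[C:11](C)[C@H:7]2[O:6][C:2](=O)[C@:10]1(C(F)(F)F)[CH:1]=[CH:3]2>>O=[C:2]=[O:6].CS[c:5]1[c:10](C(F)(F)F)[cH:1][cH:3][cH:7][c:11]1C`

Read from left to right, both reactions drawn here are of one class: each is a retro-Diels-Alder loss of carbon dioxide from the bicyclic adduct of a 2-pyrone and an alkyne.

Same in both: the skeleton and the bonds that break. Each reactant is a bicyclic lactone with bridgeheads C10 and C7. Three bridges of two atoms join them: the alkene carbons C5 and C11, the alkene carbons C1 and C3, and the lactone pair C2 and O6, with a carbonyl oxygen on C2. C10 carries a trifluoromethyl group, C11 a methyl group, and C7, C3 and C1 one hydrogen each.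

Two bonds break, C10-C2 and C7-O6, and no bond forms between atoms that were apart. O6-C2 rises to a double bond, and C2 leaves with its two oxygens as carbon dioxide. The six carbons C10, C5, C11, C7, C3 and C1 stay behind as a benzene ring.

The one change is the group on C5: a trifluoromethyl group in the trifluoromethyl member, a methylthio group, bound through sulfur, in the methylthio member. C5 belongs to neither breaking bond. It sits next to C10, an end of C10-C2, and two bonds from C7, with C11 between them.

On the product ring, the group on C5 stands between the methyl group on C11 and the trifluoromethyl group on C10.

For either member a barrier is the height above the reactant at its lowest located minimum; the barriers are given at B3LYP-D3(BJ)/def2-SVP, in the gas phase, all of them; one set of geometries, from B3LYP-D3(BJ)/def2-SVP, serves both kinds of energy, and the harmonic frequencies come from there too; no lower barrier is named where the two lie within 1.0 kcal/mol; 298.15 K and 1 atm, ideal gas, are the conditions of the free energies.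

The trifluoromethyl member's barrier stands at 16.9 kcal/mol and the methylthio member's at 16.2 kcal/mol in electronic energy: 0.7 kcal/mol apart, and so too close to call.

The barriers in free energy are 15.2 kcal/mol for the trifluoromethyl member and 14.1 kcal/mol for the methylthio member; the methylthio member's is the lower by 1.1 kcal/mol.

From electronic energy to free energy the trifluoromethyl member's barrier moves by -1.7 kcal/mol and the methylthio member's by -2.1 kcal/mol; taken as the methylthio member's barrier less the trifluoromethyl member's, the gap is -0.7 kcal/mol in electronic energy and -1.1 kcal/mol in free energy, a move of 0.4 kcal/mol.

Across 329 counted pairs of 247 reactions in this class, by size, the median move is 1.9 kcal/mol for a barrier and 0.2 kcal/mol for a gap, and eight gaps of ten move by 0.4 kcal/mol or less; 129 of the pairs have a gap that is called in electronic energy: in free energy the order is kept in 103 of these, turned round in none and too close to call in 26; the class's count takes in this pair too.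

Should a further pair of this class come up, take the gap in electronic energy as the estimate of the gap in free energy, usually to within 0.4 kcal/mol; against a gap's 0.2 kcal/mol, a barrier's own median move is 1.9 kcal/mol: twice as much or more; the 0.4 kcal/mol comes from the spread of the gaps' moves and says nothing of the error of the harmonic treatment.

Worked on this pair: a move of 0.4 kcal/mol, within the allowance of 0.4 kcal/mol; and an order that cannot be called in electronic energy is called in free energy: the lower barrier is the methylthio member's.

How often such an estimate holds was counted on some computed cases of the class; for further cases it may hold less often.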